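`C[C:6](C[C:3](=O)[O:5]N)=[O:1]`

Begin with the ring of four reacting atoms at the saddle point, C3, O5, C6 and O1, and keep it in view as you read the step `C[C:6](C[C:3](=O)[O:5]N)=[O:1]>>C[C@@:6]1([O:5]N)C[C:3](=O)[O:1]1`. Sorted by what happens to the bonds, this step stands with steps that start from one molecule, from two public data sets, recomputed at one level, in which likewise two carbon-oxygen bonds form, a carbon-oxygen bond breaks and a carbon-oxygen double bond becomes a single bond. The sorting looks at the changing bonds and at which of them share an atom, at nothing beyond in the molecule; the members hold up to 10 non-hydrogen atoms.

What do you have at the start? You have an open chain of four carbons. At one end a methyl group sits on C6, the ketone carbon, which carries O1 by a double bond. A methylene carbon links C6 to C3. C3 is a carbonyl carbon with a doubly bonded oxygen of its own, and its single bond runs to O5, an oxygen that bears an amino group. Which bonds change? You have four to follow. C3-O5 breaks and C6-O5 forms: the oxygen with the amino group changes carbon. C3-O1 forms, and C6-O1 drops to a single bond. And what do you get? You get a four-membered ring made of C6, O1, C3 and the methylene carbon. C6 now bears the methyl group, the methylene carbon, O1 and O5 with its amino group, and C3 now bears O1 in the place of O5.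

The two barriers are taken from the minimum at the reactant end of the path; one level serves throughout, B3LYP-D3(BJ)/def2-SVP in the gas phase, for geometries and harmonic frequencies too; in this class one molecule passes through the saddle point. At absolute zero the vibrations still hold energy, the zero-point energy; its change up to the saddle point corrects the electronic barrier. For this step the calculation gives 61.1 kcal/mol in electronic energy and 60.1 kcal/mol with zero-point energy: its correction is -1.0 kcal/mol. 65 steps counted for the class: a median correction of -1.8 kcal/mol, four in five between -3.2 kcal/mol and -1.1 kcal/mol; this step's correction lies over that range. For a further step of the class: its electronic barrier less 1.8 kcal/mol, margin 1.4 kcal/mol: enough in at least four of five counted steps. For this step the median correction gives 59.3 kcal/mol, the computed barrier 60.1 kcal/mol: a gap of 0.8 kcal/mol, inside the margin; the margin is the longer of that range's two sides from the median, so a step beyond the end nearer the median can still lie inside it.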